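The bonds to be made in `C=CC[N:7]=[N+:5]=[N-:1].c1coc(C[C:9]#[CH:4])n1>>C=CC[n:7]1[n:5][n:1][cH:4][c:9]1Cc1ncco1` are N7-C9 and N1-C4. The step drawn here, read from left to right, is a 1,3-dipolar cycloaddition of an azide to an alkyne. The azide `C=CC[N:7]=[N+:5]=[N-:1]` is a chain of three nitrogens, N7, N5 and N1, with N5 formally positive, N1 formally negative and an allyl group on N7. The alkyne `[CH:4]#[C:9]Cc1ncco1` is terminal: C4 bears the hydrogen and C9 bears a methylene group. That methylene group links C9 to a five-membered oxazole ring, at the ring carbon lying between oxygen and nitrogen. The new bond N7-C9 joins the nitrogen bearing the allyl group to the alkyne carbon bearing the methylene group, and the new bond N1-C4 joins the negatively charged nitrogen to the alkyne carbon bearing hydrogen. The product `C=CC[n:7]1[n:5][n:1][cH:4][c:9]1Cc1ncco1` contains a five-membered triazole ring, with the ring sequence N7, N5, N1, C4, C9, and carries no formal charge. N5-N1, drawn as a double bond in the azide, and C9-C4, drawn as a triple bond in the alkyne, are both bonds of that ring. Each barrier stands above the separated molecules; barriers are told in electronic energy, at B3LYP-D3(BJ)/def2-SVP; every structure stays as optimised in the gas phase; a solvent model changes the energy alone. For this step the calculation gives a barrier of 9.2 kcal/mol in the gas phase and of 12.3 kcal/mol in a conductor-like polarizable continuum model of acetonitrile: a change of +3.1 kcal/mol. Taking the 486 counted steps of the class together, the shifts centre on a median of +2.0 kcal/mol, with eight of ten inside +1.0 kcal/mol to +3.1 kcal/mol; this step is one of the counted; it lies at the upper edge of that span. As for a further step of this class, the estimate of the barrier in the conductor-like model of acetonitrile is the value in the gas phase plus 2.0 kcal/mol, in most cases within 1.1 kcal/mol (so far does the span reach from its median); that margin is on the change of medium alone; more than half of the median shift is margin here (1.1 kcal/mol of 2.0 kcal/mol): the direction carries to a further step, the size much less so. This step's barrier by the rule is 9.2 kcal/mol plus 2.0 kcal/mol, which is 11.2 kcal/mol; the barrier computed in the conductor-like model of acetonitrile is 12.3 kcal/mol; the gap, 1.1 kcal/mol, lies inside the margin; the barrier in the gas phase, left as it is, lies 3.1 kcal/mol from the value computed in the conductor-like model of acetonitrile.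

How often such an estimate holds was counted on some computed cases of the class; for further cases it may hold less often.

This step's gas-phase barrier is better taken from ωB97M-V/def2-TZVP, which on the same geometries gives 16.5 kcal/mol.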